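Two bonds are at stake in `C/[N:4]=[N:2]/[O:9][C:6](N)=O>>C/[N:4]=[N+:2](/[O-:9])[C:6](N)=O`: C6-N2 forms and C6-O9 breaks. Which other reactions change the same bonds, and how much can they tell about this one before its own saddle point is known? A sceptic wants the case laid out before trusting such a comparison.

What do the drawings say? In the reactant `C/[N:4]=[N:2]/[O:9][C:6](N)=O`, the carbon C6 hangs on the oxygen O9, and O9 in turn sits on the nitrogen N2, which is doubly bonded to N4. In the product `C/[N:4]=[N+:2](/[O-:9])[C:6](N)=O`, C6 is attached to N2 itself. N2 then carries a formal positive charge and O9, now bonded to N2 alone, a formal negative one. The carbon with its amino group and its doubly bonded oxygen has moved from one atom to the neighbouring atom. C6, O9 and N2 are the atoms involved, so the reacting atoms form a ring of three atoms at the transition state.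

How high is the climb for such a shift? To ask that, one has to know how the energies are counted: barriers are counted from the minimum at the reactant end of the path; unless something else is named they are given in electronic energy, in the gas phase, at ωB97M-V/def2-TZVP//B3LYP-D3(BJ)/def2-SVP. For this reaction the saddle point lies at a barrier of 50.8 kcal/mol in electronic energy above the minimum at the reactant end of the path at ωB97M-V/def2-TZVP//B3LYP-D3(BJ)/def2-SVP in the gas phase. And where does the path end? The product side comes out with a reaction energy of 20.9 kcal/mol in electronic energy between the minima at the two ends of the path at ωB97M-V/def2-TZVP//B3LYP-D3(BJ)/def2-SVP in the gas phase. As for the place of the saddle point along the path, this is a late transition state.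

Now the comparison. What makes a set of reactions comparable with this one, and over how many is it counted?

What makes these reactions one class: C6-N2 forms, C6-O9 breaks, and O9-N2 and N2-N4 change their bond order; one reactant molecule; the RGD1 data set, computed anew at B3LYP-D3(BJ)/def2-SVP. Nothing else is shared by rule. The numbers of the class are counted over the 32 reactions of this class from the RGD1 data set that we have computed anew, each with a path of our own that joins its two ends.

What does that set offer as a starting value? It has a median barrier of the class of 52.5 kcal/mol in electronic energy above the minimum at the reactant end of the path. How wide is the spread on one side? The set also shows a 10th-percentile barrier of the class of 42.2 kcal/mol.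

That median is not this reaction's barrier. What does the card say for this reaction when this reaction is kept out of the count? Here the class card's estimate of 52.6 kcal/mol for the barrier in electronic energy above the minimum at the reactant end of the path at ωB97M-V/def2-TZVP//B3LYP-D3(BJ)/def2-SVP in the gas phase, made without this reaction, came out 1.8 kcal/mol too high. How far can such an estimate be trusted over the set as counted? The test gives a mean absolute error of 7.2 kcal/mol for the card's own estimate of the barrier in electronic energy (the median of the other members), each member left out in turn. In the same test, for 28% of the members the left-out estimate lies within two kcal/mol of the calculated barrier.

Energies are one thing; what of the geometry of the three-atom ring? For the forming bond the set shows a median C6-N2 length of 1.66 Å at the transition states of the class and a 10th-percentile C6-N2 length of 1.55 Å. For the breaking bond it shows a 90th-percentile C6-O9 length of 2.04 Å. What does the card then propose for this case? For the forming bond, the class card's estimate of 1.61 Å for C6-N2 at the transition state, made without this reaction, came out 0.12 Å too short. For the breaking bond, the class card's estimate of 1.71 Å for C6-O9 at the transition state, made without this reaction, came out 0.09 Å too short. The optimised saddle point of this reaction itself has C6-N2 at 1.73 Å and C6-O9 at 1.80 Å at the transition state.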